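In `C[N:10]1[C:6](=[O:2])[C:9](=[O:7])[CH:1]=[C:4]1C1CC1>>C/[N:10]=[C:4](\C1CC1)[CH:1]=[C:9]=[O:7].[C-:6]#[O+:2]`, two bonds have to break, N10-C6 and C6-C9, and none forms. The step drawn here, read from left to right, is a loss of carbon monoxide from a pyrrole-2,3-dione to an imidoylketene. The reactant is a five-membered ring of N10, C6, C9, C1 and C4. N10 carries a methyl group and is bonded to C6 and C4 in the ring. C6 and C9 are adjacent carbonyl carbons, with O2 on C6 and O7 on C9. C1 bears a hydrogen and is doubly bonded to C4, which carries a cyclopropyl group. C6 and O2 leave the ring as carbon monoxide, and C6-O2 rises to a triple bond. The remaining atoms form an open chain that runs from N10 through C4 and C1 to C9 and O7. Along this chain, N10-C4 rises to a double bond, C1-C4 drops to a single bond, and C9-C1 rises to a double bond. In the imidoylketene, N10 is bonded only to its methyl group and C4, while C4 is bonded to N10, C1 and the cyclopropyl group. C9, doubly bonded to both C1 and O7, is the ketene carbon. A solvent model enters by single points alone, on the geometries optimised in the gas phase; barriers are told in electronic energy, at B3LYP-D3(BJ)/def2-SVP; barriers are heights above the reactant at its lowest located minimum. The barrier of this step is 51.6 kcal/mol in a conductor-like polarizable continuum model of acetonitrile, 53.2 kcal/mol in the SMD (solvation model based on density) continuum model of acetonitrile: a change of +1.6 kcal/mol. Looking at all 245 counted steps of this class, the same change of model shifts the barrier by +1.6 kcal/mol in the median, and by +1.3 kcal/mol to +1.9 kcal/mol in eight of ten; this step is one of the counted; it lies within that span. Should a further step of the class come up, the barrier in the conductor-like model of acetonitrile plus 1.6 kcal/mol serves as the estimate of the one in the SMD model of acetonitrile, plus or minus 0.3 kcal/mol (so far does the span reach from its median); the margin takes up the spread of the shift: how near a continuum model comes to a real solvent is another matter. For the step at hand, 51.6 kcal/mol plus 1.6 kcal/mol gives 53.2 kcal/mol, the very value computed in the SMD model of acetonitrile, to the tenth; had nothing been added, 1.6 kcal/mol would lie between the two.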